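Student: Here is a step, `O=[N+]([O-])[C@H:5]1[CH:4]=[N:1][CH2:3]1>>O=[N+]([O-])/[CH:5]=[CH:4]\[N:1]=[CH2:3]`: which bonds change in it, and what does its barrier tell me for a next step of the same sort?

Tutor: Take the bonds by their labels: C5-C3 breaks, C5-C4 rises to a double bond, N1-C3 rises to a double bond, and C4-N1 drops to a single bond. As drawn, from left to right, this step is a four-electron ring opening of a 1-azetine. Now look at the reactant, `O=[N+]([O-])[C@H:5]1[CH:4]=[N:1][CH2:3]1`, which is a four-membered ring of C5, C4, N1 and C3. Inside the ring, C4 and N1 share the one double bond, so C4 carries one hydrogen and N1 carries none. C3 is a methylene carbon between N1 and C5. C5 carries one hydrogen and the nitro group, and it is the one stereocentre drawn in the molecule. The nitro group stands outside the ring. Its nitrogen bears the positive formal charge and one of its oxygens the negative one, on both sides of the arrow, and none of its bonds changes. The product, `[CH2:3]=[N:1]/[CH:4]=[CH:5]\[N+](=O)[O-]`, is an open chain and an isomer of the reactant, with its heavy atoms of the chain in the sequence C5, C4, N1, C3. What is new in it is a double bond on each side of the single C4-N1 bond. C3 is now a methylene end on N1, and C5 is now a doubly bonded carbon bearing its hydrogen and the nitro group. As drawn, the C5-C4 double bond carries the nitro group and N1 on the same side.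

The geometries come from B3LYP-D3(BJ)/def2-SVP; the barriers, electronic energies in the gas phase, count from the reactant at its lowest located minimum. From B3LYP-D3(BJ)/def2-SVP to B3LYP-D3(BJ)/def2-TZVP this step's barrier goes from 35.1 kcal/mol to 33.9 kcal/mol: by -1.2 kcal/mol. Eight of ten of the 328 steps of its class computed alike show a move between -1.7 kcal/mol and -0.7 kcal/mol, with a median of -1.3 kcal/mol: this step lies inside that span. What to allow for on a next step of this class computed alike: 0.6 kcal/mol around the barrier at B3LYP-D3(BJ)/def2-SVP with the class's median added, as in eight of ten or more of these steps. On this step itself 35.1 kcal/mol with the median added gives 33.8 kcal/mol, 0.1 kcal/mol from the 33.9 kcal/mol at B3LYP-D3(BJ)/def2-TZVP: within that allowance.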